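How does this open chain, with a cyano group at one end and an alkene at the other, close two rings, and how high is the climb?

Let us read the drawing together: `N#CC/[CH:3]=[CH:1]/[CH:8]=[CH:9]/COC[CH:7]=[CH2:4]>>N#CC[C@@H:3]1[CH2:4][C@H:7]2COC[C@@H:9]2[CH:8]=[CH:1]1`. C3 carries the cyanomethyl group. C9 carries a methylene that runs through the ether oxygen and a second methylene to C7. C4 is the bare methylene end of the C7-C4 double bond, and C1 and C8 carry only hydrogen. The chain has double bonds at C1-C3 and C9-C8, joined by the single bond C8-C1.

Two bonds form, C9-C7 and C3-C4. C8-C1 rises to a double bond, while C9-C8, C1-C3 and C7-C4 each drop to a single bond. The product holds a six-membered carbon ring fused to a five-membered ring that contains the ether oxygen. At the transition state the ring fusion is trans. The step drawn here, read from left to right, is an intramolecular Diels-Alder reaction.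

What could one foresee from these structures? The forecaster reasoned that a saturated carbon would insulate the cyano group from the reacting carbons. It thought the ether oxygen would be a weak perturbation as well. It expected the barrier to come from the cost of distorting both pi systems and from the short tether. The forecaster reasoned that the tether would hold C9 and C7 close, so C9-C7 should run ahead of C3-C4. It expected a central transition state with both new bonds partly formed. The path should pass a single saddle point with no intermediate.

Now let us walk the path from the reactant end. What follows is electronic energy at B3LYP-D3(BJ)/def2-SVP in the gas phase, with each barrier counted from the minimum at the reactant end of the path, wherever nothing else is named. For the bonds, by bond order is meant the Wiberg bond order in the IAO basis, by charge the IAO charge.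

Take C9-C7 and C3-C4 as the bonds to watch: at 1% of the stretch of the path in which the bonds change, the electronic energy at B3LYP-D3(BJ)/def2-SVP in the gas phase is 8.9 kcal/mol above the minimum at the reactant end of the path, with C9-C7 at 2.66 Å (bond order 0.05), C3-C4 at 2.81 Å (0.05).

Where does the transition state lie? 49% of the stretch of the path in which the bonds change lies before the transition state. On the bond orders there, the blind forecast that the transition state would be central does not hold: at the transition state the two forming bonds stand, on average, at 35% of their change in bond order; under 40% counts as early and over 60% as late, so it is early; the per cent of the stretch measures something else, the place on the way.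

How high is that saddle point? The calculation gives a 22.5 kcal/mol barrier above the minimum at the reactant end of the path, in electronic energy at ωB97M-V/def2-TZVP//B3LYP-D3(BJ)/def2-SVP in the gas phase. Beside it stands a 17.7 kcal/mol barrier above the minimum at the reactant end of the path, in electronic energy at B3LYP-D3(BJ)/def2-SVP in the gas phase. For the height, the blind forecast of 27.0 kcal/mol for the barrier in electronic energy above the minimum at the reactant end of the path at B3LYP-D3(BJ)/def2-SVP in the gas phase proved 9.3 kcal/mol too high.

Do C9-C7 and C3-C4 change together or one after the other? C9-C7 and C3-C4 are about equally far along at the transition state. C9-C7 is half changed at 57% of the stretch of the path in which the bonds change, and C3-C4 is half changed at 58% of that stretch. On the sequence of the two bonds, the blind forecast that C9-C7 would change before C3-C4 along the path stays open: the calculation does not settle it.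

As for the shape of the profile, the forecast that the path would run in one stage holds: the path runs in one stage.

Then look again at C9-C7 and C3-C4: at 98% of the stretch of the path in which the bonds change, the electronic energy at B3LYP-D3(BJ)/def2-SVP in the gas phase is 20.3 kcal/mol below the minimum at the reactant end of the path, with C9-C7 at 1.62 Å (bond order 0.92), C3-C4 at 1.75 Å (0.92). From the point at 98% of that stretch the energy has 17.0 kcal/mol yet to fall to the minimum at the product end of the path. The step has a -37.3 kcal/mol reaction energy between the minima at the two ends of the path, in electronic energy at B3LYP-D3(BJ)/def2-SVP in the gas phase.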